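Where on its path does the saddle point of this step lie, and does the step go with the others of its class?

Begin at the reactant end of the path, before any bond has started to change. The whole change, with the reacting atoms labelled, is `CC[C@]1(C(=O)OC)C[C@H:8]2[C:5](=O)[O:6][C@@H:9]1[CH:3]=[CH:1]2>>O=[C:5]=[O:6].CC[C@]1(C(=O)OC)C[CH:8]=[CH:1][CH:3]=[CH:9]1`. The step drawn here, read from left to right, is a retro-Diels-Alder loss of carbon dioxide from the bicyclic adduct of a 2-pyrone and an alkene.

Take the reactant atom by atom. C8 and C9 are its two bridgeheads, and each carries one hydrogen. Three bridges of two atoms each run between them. One bridge is the lactone unit: C8 is bonded to the carbonyl carbon C5, C5 to the ring oxygen O6, and O6 to C9. A second bridge is the alkene: C9 is bonded to C3, C3 is double-bonded to C1, and C1 is bonded to C8. The third bridge is saturated: a methylene group stands on C8, a quaternary carbon stands on C9, and these two carbons are bonded to each other.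

Now the groups at and beside the reacting atoms. The quaternary carbon on C9 carries an ethyl group and a methyl ester group. The methylene on C8 carries two hydrogens. C1 and C3 each carry one hydrogen and no other group. C5 carries the carbonyl oxygen.

Which bonds change? Two bonds break, C8-C5 and C9-O6, and the lactone bridge leaves as one molecule, `O=[C:5]=[O:6]`. That molecule takes C5, O6 and the carbonyl oxygen with it, and O6-C5 rises to a double bond. In the part left behind, C8-C1 rises to a double bond, C3-C9 rises to a double bond, and C1-C3 drops to a single bond.

The other product is `CC[C@@]1(C(=O)OC)[CH:9]=[CH:3][CH:1]=[CH:8]C1`, a six-membered carbon ring with two double bonds. Walking round that ring gives C8, C1, C3, C9, the quaternary carbon and the methylene. The ethyl group and the methyl ester group stay on the quaternary carbon, which is now bonded to C9, a carbon of a double bond.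

What remains to ask is how far the two breaking bonds have come at the saddle point, and where that places this step among its like.

Counted from the minimum at the reactant end of the path, the energies are electronic, at B3LYP-D3(BJ)/def2-SVP in the gas phase; how far a bond has come is measured by the share made of its change in Wiberg bond order from end to end of the path. 30.0 kcal/mol up to the saddle point, -11.3 kcal/mol from end to end of the path. At the saddle point C8-C5 measures 1.77 Å (bond order 0.61) and C9-O6 measures 2.20 Å (bond order 0.27). At the saddle point the two breaking bonds have come 53% of their way on the mean; its class, 246 steps computed alike, has a median of 54%, with eight of ten from 53% to 55%: this step lies at the lower edge of that span, within a point of its end. Halved at the median of their reaction energies, -9.5 kcal/mol, these steps show a median of 54% at the saddle points of the more downhill half and of 54% in the other half: within a point of each other: in this class the two halves do not part; this step is of the more downhill half. Its class beside two others computed alike, in the order of their median reaction energies; each gives that median and the median of how far the bonds have come at the saddle points: a 1,3-dipolar cycloaddition of a nitrile ylide to an alkyne, 207 steps: -86.8 kcal/mol, 19%; this step's class, 246 steps: -9.5 kcal/mol, 54%; a [2+2] cycloreversion of a beta-lactam to an alkene and an isocyanate, 36 steps: +13.8 kcal/mol, 66%. Over the steps of this step's class the bond in C8-C5's place is the further along at the saddle point in 0 of every 100, the one in C9-O6's place in 100; in 0 the two are level or no call can be made; in this step C9-O6 is the further along. In this step's class the bonds have come within one point of the class's median in eight of ten or more of the steps: so much to allow for on a next step of the class. On the same geometries the more reliable ωB97M-V/def2-TZVP gives this step a barrier of 37.0 kcal/mol.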